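In `C[N:4](C)[C@@:8]1(CC=O)[N:3]=[N:7]1>>C[N:4](C)[C:8]CC=O.[N:3]#[N:7]`, two groups sit on C8: a dimethylamino group, bound through N4, and a methylene group that carries an aldehyde group.

As drawn, from left to right, this step is a loss of dinitrogen from a diazirine to a carbene.

What is the reactant? In `C[N:4](C)[C:8]1(CC=O)[N:3]=[N:7]1`, a ring of three atoms holds C8, N3 and N7. C8 is joined to each nitrogen of the ring by a single bond, and N3 and N7 are joined to each other by a double bond. Neither N3 nor N7 bears a substituent. C8 has four bonds as drawn and no hydrogen.

What stands next to C8 outside the ring? N4 bears two methyl groups and is joined to C8 by a single bond. The methylene carbon stands between C8 and the carbon of the aldehyde group, which bears a hydrogen and a doubly bonded oxygen. No drawn bond of the methyl groups, the methylene group or the aldehyde group changes. No atom of the drawn molecules has a formal charge, on either side of the arrow.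

Which bonds change? C8-N3 breaks and C8-N7 breaks, so the ring opens. N3-N7 rises to a triple bond. The drawing has a single bond between N4 and C8 on both sides of the arrow.

What is new on the right? One molecule has become two. N3 and N7 stand apart as `N#N`, with no other atom attached. In `C[N:4](C)[C:8]CC=O`, C8 now bears two bonds, one to N4 and one to the methylene carbon.

B3LYP-D3(BJ)/def2-SVP, gas phase, for energies, geometries and harmonic frequencies alike; in this class one molecule passes through the saddle point, and both barriers count from the reactant at its lowest located minimum. Added here is the change in zero-point energy, the energy that a molecule's vibrations keep even at absolute zero. 15.7 kcal/mol in electronic energy, 14.5 kcal/mol with zero-point energy: a correction of -1.2 kcal/mol. Four in five of 53 counted reactions of the class show a correction from -2.4 kcal/mol to -1.7 kcal/mol, median -2.0 kcal/mol. What to try on a further reaction of the class: take off 2.0 kcal/mol, allow a margin of 0.4 kcal/mol; at least four cases in five stayed inside that. For this reaction the median correction gives 13.7 kcal/mol, the computed barrier 14.5 kcal/mol: a gap of 0.8 kcal/mol, outside the margin.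

How often such an estimate holds was counted on some computed cases of the class; for further cases it may hold less often.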